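`C[C:5](=[O:3])[N:7](O)[C:9](N)=O`

What does this step do to its bonds, and what barrier does it have?

The bonds of this step change in a ring of four reacting atoms at the saddle point: C5, O3, C9 and N7. The step as drawn is `C[C:5](=[O:3])[N:7](O)[C:9](N)=O>>C/[C:5]([O:3][C:9](N)=O)=[N:7]\O`. In this step a carbon-oxygen bond forms, a carbon-nitrogen bond breaks, a carbon-nitrogen single bond becomes a double bond and a carbon-oxygen double bond becomes a single bond; the steps of its class, steps that start from one molecule, taken from two public data sets and computed anew, all share this pattern of bonds between the same elements. The class takes in which changing bonds share an atom and leaves out all else in a structure; in size the members go up to 10 non-hydrogen atoms.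

The reactant is one open-chain molecule built around N7, a nitrogen that bears three groups: a hydroxyl group, an acetyl group and a carbamoyl group. The acetyl group joins N7 through C5, which also bears a methyl group and holds O3 by a double bond. The carbamoyl group joins N7 through C9, which also bears an amino group and a carbonyl oxygen of its own. Each of the four reacting atoms carries two of the changing bonds. At C9, the bond C9-N7 breaks and the new bond C9-O3 forms. At C5, C5-O3 drops to a single bond and C5-N7 rises to a double bond. The product has O3 as a bridge between C5 and C9, and N7 now bears C5 and the hydroxyl group alone.

The two barriers are taken from the minimum at the reactant end of the path; one level serves throughout, B3LYP-D3(BJ)/def2-SVP in the gas phase, for geometries and harmonic frequencies too; in this class one molecule passes through the saddle point. The zero-point energy is the vibrational energy left at absolute zero; the saddle point's share less the starting point's is added to the electronic barrier. -1.8 kcal/mol: that is the correction of this step, whose barrier is 52.5 kcal/mol in electronic energy and 50.7 kcal/mol with zero-point energy. Counted over 111 of the class's steps, the correction has a median of -2.5 kcal/mol; the middle four fifths reach from -2.8 kcal/mol to -1.6 kcal/mol; the step told here lies inside that range. An estimate for a further step of the class: its electronic barrier with 2.5 kcal/mol taken off, give or take 0.9 kcal/mol; at least four counted steps in five bear that out. On this step the rule predicts 50.0 kcal/mol, the calculation finds 50.7 kcal/mol, 0.7 kcal/mol away, inside the margin.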